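`[H]/[N:6]=[N:9]/[N:3](C)[C:1](=O)O`

Note to self: start with what sits at the reacting atoms. N3 carries a methyl group and a carboxyl group, and beside it stands N9, whose two neighbours are both nitrogen; the reaction as drawn is `[H]/[N:6]=[N:9]/[N:3](C)[C:1](=O)O>>[H]/[N:6]=[N+:9](\[C:1](=O)O)[N-:3]C`. In this step a carbon-nitrogen bond forms and a carbon-nitrogen bond breaks; the steps of its class, steps that start from one molecule, taken from two public data sets and computed anew, all share this pattern of bonds between the same elements. In the steps of one class the same bonds change and the same ones share an atom; the members have at most 9 non-hydrogen atoms.

Reactant first. It is a neutral open chain of three nitrogens, N6, N9 and N3, with seven non-hydrogen atoms in all. N6 stands at one end of the chain: it bears a hydrogen and is double-bonded to N9. N9 is the middle atom, and its other bond is a single bond to N3. N3 stands at the far end and has three single bonds, to N9, to the methyl carbon and to C1. C1 is the carboxyl carbon, with one doubly bonded oxygen and one hydroxyl group, and it is the atom that changes its nitrogen partner. C1-N9 forms and N3-C1 breaks, both in the same step. The new partner of C1 is the nitrogen directly bonded to its old one. What is new in the product sits on those two nitrogens. N9 now bears the carboxyl group and a formal plus charge, and N3 now has two neighbours, the methyl carbon and N9, and a formal minus charge. The two formal charges stand on adjacent atoms.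

Measured from the minimum at the reactant end of the path, the two barriers share one level, B3LYP-D3(BJ)/def2-SVP, which also gave geometries and harmonic frequencies; the gas counts as ideal, 1 atm, 298.15 K; in this class one molecule passes through the saddle point. The Gibbs free energy of activation is the electronic barrier plus the changes in zero-point energy and thermal enthalpy, plus the entropy term, which is minus the temperature times the change in entropy. The electronic barrier of this step, 60.7 kcal/mol, becomes 58.7 kcal/mol in free energy: the correction amounts to -2.0 kcal/mol. -1.8 kcal/mol is the median correction over 49 of the class's steps, and -3.2 kcal/mol to -1.0 kcal/mol holds four in five of them; the step told here lies inside that range. A margin of 1.4 kcal/mol around the electronic barrier less 1.8 kcal/mol took in at least four in five of these steps: keep it for a further step. What the median correction gives here, 58.9 kcal/mol, misses the computed 58.7 kcal/mol by 0.2 kcal/mol: inside the margin.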